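In `C[c:4]1[n:6][n:10][cH:3][n:7][n:2]1.c1ccc(S[CH:8]=[CH2:11])cc1>>C[C@:4]12[N:6]=[N:10][C@H:3]([N:7]=[N:2]1)[C@@H:8](Sc1ccccc1)[CH2:11]2`, a methyl group sits on C4 and a hydrogen on C3, a sulfur atom with its phenyl ring sits on C8, and C11 carries two hydrogens. The step drawn here, read from left to right, is a Diels-Alder reaction of an azine with an alkene.

What is each molecule? The azine is a single six-membered ring of four nitrogen atoms and two carbon atoms. Read round the ring, the atoms run C4, N6, N10, C3, N7, N2 and back to C4, with two nitrogen atoms between the carbons on either path. The alkene has a double bond between C8 and C11. C8 is the carbon bound to sulfur, and C11 is a methylene end. The sulfur atom joins this vinyl group to the phenyl ring.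

Which atoms of the two molecules become bonded? Two bonds form. C4-C11 forms between the carbon with the methyl group and the methylene end. C3-C8 forms between the ring carbon with the hydrogen and the carbon with the sulfur atom.

What becomes of the bonds already there? None of them breaks as drawn. C11-C8 drops to a single bond. Around the ring, C4-N2, C4-N6, N7-C3 and N10-C3 each drop to a single bond. N2-N7 rises to a double bond, and N6-N10 rises to a double bond.

What is new in the product? It has a bicyclic skeleton, in which C4 and C3 are bridgeheads linked by three bridges of two atoms each: N6-N10, N2-N7 and C11-C8. C4 now bears its methyl group and C11 as well as two nitrogen atoms, and C3 bears its hydrogen and C8 as well as two nitrogen atoms.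

In this class two molecules meet at the saddle point; level, geometries and harmonic frequencies: B3LYP-D3(BJ)/def2-SVP, gas phase; both barriers count from the separated molecules. Vibrations keep half a quantum each even at absolute zero: the zero-point energy; its change on the way to the saddle point goes into the barrier. This reaction's barrier: 8.4 kcal/mol in electronic energy, 10.4 kcal/mol with zero-point energy; the correction is +2.0 kcal/mol. 223 reactions counted for the class: a median correction of +1.8 kcal/mol, four in five between +1.5 kcal/mol and +2.1 kcal/mol. A margin of 0.3 kcal/mol around the electronic barrier plus 1.8 kcal/mol took in at least four in five of these reactions: keep it for a further reaction. 8.4 kcal/mol plus 1.8 kcal/mol makes 10.2 kcal/mol; computed: 10.4 kcal/mol; the gap, 0.2 kcal/mol, lies inside the margin.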